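In `CC(=O)[C:6]#[N+:7][O-:8].C[C:5](c1c(F)c(F)c(F)c(F)c1F)=[O:2]>>CC(=O)[C:6]1=[N:7][O:8][C@:5](C)(c2c(F)c(F)c(F)c(F)c2F)[O:2]1`, the groups next to the reacting atoms can be read straight off the drawing: an acetyl group sits on C6, and C5 carries a methyl group and a pentafluorophenyl ring. As drawn, from left to right, this step is a 1,3-dipolar cycloaddition of a nitrile oxide to a carbonyl group.

The left side has two molecules. The first, `CC(=O)[C:6]#[N+:7][O-:8]`, is the nitrile oxide: C6 is triple-bonded to N7, N7 carries a formal plus charge, and O8, bonded to N7, carries a formal minus charge. The second, `C[C:5](=[O:2])c1c(F)c(F)c(F)c(F)c1F`, is a ketone with O2 double-bonded to C5, and the aromatic ring on C5 bears a fluorine at each of its five remaining positions.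

The right side has one molecule, `CC(=O)[C:6]1=[N:7][O:8][C@:5](C)(c2c(F)c(F)c(F)c(F)c2F)[O:2]1`, a dioxazole with no formal charges. Its ring has five atoms, in the order C6, N7, O8, C5, O2. Two bonds form: C6-O2 and O8-C5. C6-N7 is a triple bond on the left and a double bond on the right, and O2-C5 drops to a single bond. No pair of bonded atoms comes apart in the drawing.

In the product, C6 has three neighbours: the acetyl carbon, N7 and O2. C5 has four different ones: the methyl carbon, the aromatic ring carbon, O2 and O8. It is a stereocentre, and the product is drawn as one configuration.

A reaction energy is the difference between the separate, relaxed molecules of the two sides; one set of geometries, optimised at B3LYP-D3(BJ)/def2-SVP, serves both levels; electronic energies in the gas phase are used throughout. This step's reaction energy reads -23.6 kcal/mol at B3LYP/def2-SVP and -30.0 kcal/mol at B3LYP-D3(BJ)/def2-SVP; that is a shift of -6.4 kcal/mol. Among the 75 steps counted for this class, the median shift is -5.1 kcal/mol and eight of ten fall between -5.8 kcal/mol and -4.2 kcal/mol; this step, not one of those counted, lies under that span. With a further step of this class in hand, its reaction energy at B3LYP/def2-SVP less 5.1 kcal/mol stands for the one at B3LYP-D3(BJ)/def2-SVP, give or take 0.9 kcal/mol (how far that span reaches from its median); the margin is on the shift between the two levels alone, not on how accurate either level is. For this step the rule yields -23.6 kcal/mol less 5.1 kcal/mol, that is -28.7 kcal/mol, against -30.0 kcal/mol at B3LYP-D3(BJ)/def2-SVP, a gap of 1.3 kcal/mol, outside the margin; the rule aside, 6.4 kcal/mol separates the value at B3LYP/def2-SVP from the value at B3LYP-D3(BJ)/def2-SVP. On the same geometries the more reliable ωB97M-V/def2-TZVP gives this step a reaction energy of -38.6 kcal/mol.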